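Which groups sit on the reacting atoms? In `CC/[CH:8]=[N+:4](/C)[O-:2]`, C8 carries an ethyl group and a hydrogen and is double-bonded to N4. N4 carries a methyl group and O2, with a positive formal charge on N4 and a negative one on O2. In `CC(=O)[C:9](C)=[CH2:7]`, C9 carries a methyl group and an acetyl group, and C7 is the methylene end of the double bond.

What becomes of these atoms? The reaction as drawn is `CC/[CH:8]=[N+:4](/C)[O-:2].CC(=O)[C:9](C)=[CH2:7]>>CC[C@@H:8]1[N:4](C)[O:2][CH2:7][C@@:9]1(C)C(C)=O`. The step drawn here, read from left to right, is a 1,3-dipolar cycloaddition of a nitrone to an alkene. Two bonds form, C8-C9 and O2-C7, and they close a five-membered ring of C8, N4, O2, C7 and C9. C8-N4 and C9-C7 each drop to a single bond.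

How hard should the climb be? The forecaster expected a concerted but asynchronous transition state with the C8-C9 bond trailing the O2-C7 bond, because C9 would become a quaternary centre. And how much should the step release? The forecaster reasoned that the two new sigma bonds would outweigh the cost of that quaternary carbon and of the lost conjugation of the ketone with the double bond.

What does the saddle point cost? Before any figure: unless the sentence names something else, read every energy as electronic energy at ωB97M-V/def2-TZVP on geometries from B3LYP-D3(BJ)/def2-SVP in the gas phase and every barrier as measured from the separated molecules. On that footing the calculation places the saddle point at a barrier of 12.2 kcal/mol at ωB97M-V/def2-TZVP//B3LYP-D3(BJ)/def2-SVP in the gas phase, in electronic energy, above the separated molecules. The blind forecast of 15.0 kcal/mol for the barrier in electronic energy above the separated molecules at ωB97M-V/def2-TZVP//B3LYP-D3(BJ)/def2-SVP in the gas phase proved 2.8 kcal/mol too high.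

Does that figure stay put when the kind of energy changes? Zero-point energy is the vibrational energy that a molecule keeps even at absolute zero. Counting it gives a barrier of 13.9 kcal/mol at ωB97M-V/def2-TZVP//B3LYP-D3(BJ)/def2-SVP in the gas phase, in electronic energy with zero-point energy, above the separated molecules. Going from electronic energy to electronic energy with zero-point energy at B3LYP-D3(BJ)/def2-SVP in the gas phase raises the barrier, counted from the separated molecules, by 1.7 kcal/mol. Enthalpy comes next, with a barrier of 13.2 kcal/mol at ωB97M-V/def2-TZVP//B3LYP-D3(BJ)/def2-SVP in the gas phase, in enthalpy, above the separated molecules. Going from electronic energy to enthalpy at B3LYP-D3(BJ)/def2-SVP in the gas phase moves the barrier, counted from the separated molecules, by 1.0 kcal/mol: the two values count as about the same. Free energy is the next kind, and there the saddle point stands at a barrier of 27.5 kcal/mol at ωB97M-V/def2-TZVP//B3LYP-D3(BJ)/def2-SVP in the gas phase, in free energy (harmonic, 1 atm), above the separated molecules. Going from electronic energy to free energy (harmonic, 1 atm) at B3LYP-D3(BJ)/def2-SVP in the gas phase raises the barrier, counted from the separated molecules, by 15.3 kcal/mol.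

Two choices remain inside free energy: the low modes and the standard state. The treatment of the low modes yields a barrier of 27.9 kcal/mol at ωB97M-V/def2-TZVP//B3LYP-D3(BJ)/def2-SVP in the gas phase, in free energy (low modes after Grimme, 1 atm), above the separated molecules. Switching the standard state brings a barrier of 25.6 kcal/mol at ωB97M-V/def2-TZVP//B3LYP-D3(BJ)/def2-SVP in the gas phase, in free energy (harmonic, 1 M), above the separated molecules. With both choices made, the value is a barrier of 26.0 kcal/mol at ωB97M-V/def2-TZVP//B3LYP-D3(BJ)/def2-SVP in the gas phase, in free energy (low modes after Grimme, 1 M), above the separated molecules.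

Where does the step lead? The path closes with a -14.2 kcal/mol reaction energy at B3LYP-D3(BJ)/def2-SVP in the gas phase, in electronic energy, between the minima at the two ends of the path. The same two minima show a -21.4 kcal/mol reaction energy at ωB97M-V/def2-TZVP//B3LYP-D3(BJ)/def2-SVP in the gas phase, in electronic energy, between the minima at the two ends of the path. The step also carries a -26.6 kcal/mol reaction energy at ωB97M-V/def2-TZVP//B3LYP-D3(BJ)/def2-SVP in the gas phase, in electronic energy, between the separate, relaxed molecules of the two sides. The blind forecast of -25.0 kcal/mol for the reaction energy in electronic energy between the separate, relaxed molecules of the two sides at ωB97M-V/def2-TZVP//B3LYP-D3(BJ)/def2-SVP in the gas phase proved 1.6 kcal/mol too high, which counts as a hit.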